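`C[C:5](=[CH2:2])[CH:8](N)[NH:6]C`

C8-C2 and N6-C5 have to be made and C8-N6 has to be broken in `C[C:5](=[CH2:2])[CH:8](N)[NH:6]C>>C[C:5]1([NH:6]C)[CH2:2][CH:8]1N`: what does this step do at its atoms, and where does its barrier stand among the steps classed with it?

The steps classed with this one are steps that start from one molecule, taken from two public data sets and computed anew; they share one pattern of bonds with it: a carbon-carbon bond forms, a carbon-nitrogen bond forms, a carbon-nitrogen bond breaks and a carbon-carbon double bond becomes a single bond. Of a structure only the changing bonds, and which of them have an atom in common, decide on membership; 10 non-hydrogen atoms is the largest member's size.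

The reactant is an open-chain diamine. Its C5 is an alkene carbon that carries a methyl group, a double bond to the methylene end C2 and a single bond to C8. C8 is a saturated carbon with one hydrogen, and it holds two nitrogens: an amino group and N6, which carries one hydrogen and one methyl group. C8-N6 breaks, and N6 comes away from C8 with its hydrogen and its methyl group. That nitrogen binds to C5 in the new bond N6-C5. C5-C2 drops to a single bond. The methylene end C2 binds to C8 in the new bond C8-C2. At the saddle point the reacting atoms C8, C2, C5 and N6 form a ring of four atoms. New in the product is a three-membered carbon ring of C2, C5 and C8, in which C5 bears the methyl group and the methylamino group, and C8 bears the amino group and one hydrogen.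

Geometries from B3LYP-D3(BJ)/def2-SVP; on them electronic energies in the gas phase, barriers from the minimum at the reactant end of the path. At M06-2X/def2-TZVP this step's barrier is 78.8 kcal/mol, at ωB97M-V/def2-TZVP 77.2 kcal/mol: a move by -1.6 kcal/mol. In its class, 182 steps computed alike, the same change comes to -1.1 kcal/mol in the median and to between -2.2 kcal/mol and -0.2 kcal/mol in eight of ten: this step lies inside that span. For a next step computed alike expect the barrier at ωB97M-V/def2-TZVP within 1.1 kcal/mol of its barrier at M06-2X/def2-TZVP plus the class's median: eight of ten or more of the counted steps lay inside. Left as it stands, this step's 78.8 kcal/mol at M06-2X/def2-TZVP lies 1.6 kcal/mol from its barrier at ωB97M-V/def2-TZVP; the sum with the median, 77.7 kcal/mol, is 0.5 kcal/mol off, within the allowance. The 182 steps counted include this step.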